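Take the cyclopentyl member as drawn, `C[C:3]#[N+:10][CH-:7]/[CH:9]=[C:4](/C1CCCC1)[CH3:5]>>C/[CH:3]=[N:10]/[CH:7]=[CH:9]\[C:4](C1CCCC1)=[CH2:5]`. Two carbons react here. C5 is a methyl carbon on C4 and holds H5. C3 carries a methyl group of its own and a triple bond to N10. Between them runs a chain: C4 is double-bonded to C9, C9 is bonded to C7, C7 is bonded to N10, and N10 is bonded to C3. As drawn, C7 bears the minus sign and N10 the plus sign. Beside the reacting atoms, then, stand a methyl group on C3 and, on the other side, whichever group C4 bears.

What has to change between the two ends of the path? H5-C5 breaks and H5-C3 forms, and the hydrogen passes from one end of the chain to the other. In the product, `[CH2:5]=[C:4](/[CH:9]=[CH:7]\[N:10]=[CH:3]\C)C1CCCC1`, C5-C4 rises to a double bond, C9-C7 rises to a double bond, C4-C9 drops to a single bond and C3-N10 drops from a triple to a double bond. All twelve members share this drawn change.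

What differs from member to member? The group on C4 is what varies. C4 is bonded directly to C5, the carbon that gives up H5, and four bonds separate it from C3, the carbon that takes H5 up. Six members put a benzene ring straight on C4. The phenyl member, `C[C:3]#[N+:10][CH-:7]/[CH:9]=[C:4](\[CH3:5])c1ccccc1`, has nothing further on that ring. The 4-methylphenyl and 4-methoxyphenyl members carry their group opposite the bond to C4. The 3-cyanophenyl, 3-(trifluoromethyl)phenyl and 3,5-difluorophenyl members carry theirs next but one to the ring carbon on C4. Three members attach a carbon that itself bears hydrogen: the cyclopentyl ring, the benzyl methylene with its benzene ring one atom away, and the dimethoxymethyl carbon with its two oxygens, `C[C:3]#[N+:10][CH-:7]/[CH:9]=[C:4](\[CH3:5])C(OC)OC`. In the remaining three, C4 holds a chlorine in the chloro member, `CC#[N+][CH-]/C=C(\C)Cl`, a carbon triply bonded to nitrogen in the cyano member, `CC#[N+][CH-]/C=C(\C)C#N`, and a carbon with three fluorines in the trifluoromethyl member, `CC#[N+][CH-]/C=C(\C)C(F)(F)F`.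

How high is the climb to the saddle point, and how much does it change with the group on C4? Unless something else is named, barriers are counted from the minimum at the reactant end of the path and given in electronic energy, in the gas phase, at ωB97M-V/def2-TZVP//B3LYP-D3(BJ)/def2-SVP. The saturated ring can go beside a substituted benzene ring: in the calculation, the barrier in electronic energy above the minimum at the reactant end of the path at ωB97M-V/def2-TZVP//B3LYP-D3(BJ)/def2-SVP in the gas phase for the cyclopentyl member, 14.5 kcal/mol, is higher than that for the 3-cyanophenyl member, 11.9 kcal/mol. Two benzene rings make the next pair, and here the barrier in electronic energy above the minimum at the reactant end of the path at ωB97M-V/def2-TZVP//B3LYP-D3(BJ)/def2-SVP in the gas phase for the phenyl member, 11.9 kcal/mol, and that for the 3-(trifluoromethyl)phenyl member, 11.9 kcal/mol, are about the same. A carbon with three fluorines then meets the benzyl methylene, and the barrier in electronic energy above the minimum at the reactant end of the path at ωB97M-V/def2-TZVP//B3LYP-D3(BJ)/def2-SVP in the gas phase for the trifluoromethyl member, 13.6 kcal/mol, and that for the benzyl member, 12.8 kcal/mol, are about the same. Two further benzene rings stand side by side, where the barrier in electronic energy above the minimum at the reactant end of the path at ωB97M-V/def2-TZVP//B3LYP-D3(BJ)/def2-SVP in the gas phase for the 3,5-difluorophenyl member, 11.9 kcal/mol, and that for the 4-methylphenyl member, 11.9 kcal/mol, are about the same. For a chlorine and an oxygen-bearing carbon on C4, the barrier in electronic energy above the minimum at the reactant end of the path at ωB97M-V/def2-TZVP//B3LYP-D3(BJ)/def2-SVP in the gas phase for the chloro member, 13.2 kcal/mol, and that for the dimethoxymethyl member, 14.1 kcal/mol, are about the same. The pair that remains joins a benzene ring to the cyano group, and the barrier in electronic energy above the minimum at the reactant end of the path at ωB97M-V/def2-TZVP//B3LYP-D3(BJ)/def2-SVP in the gas phase for the 4-methoxyphenyl member, 11.8 kcal/mol, is lower than that for the cyano member, 13.3 kcal/mol. Across all twelve the climb covers a range of 2.7 kcal/mol between the lowest and the highest value of the barrier in electronic energy above the minimum at the reactant end of the path at ωB97M-V/def2-TZVP//B3LYP-D3(BJ)/def2-SVP in the gas phase in the series. Beside it stands a range of 2.0 kcal/mol between the lowest and the highest value of the barrier in electronic energy above the minimum at the reactant end of the path at B3LYP-D3(BJ)/def2-SVP in the gas phase in the series.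

Where does the hydrogen stand at the saddle point? Two bonds to H5 are in play, and the lengths of both can answer that. For the progress of the bonds and for the charges further on, by bond order is meant the Wiberg bond order in the IAO basis, by charge the IAO charge, at B3LYP-D3(BJ)/def2-SVP. The transition state is central in all twelve members. Take a saturated ring: at the transition state of the cyclopentyl member, H5-C5 and H5-C3 are about equally far along, with lengths of 1.45 Å for H5-C3 and 1.29 Å for H5-C5 at the transition state of the cyclopentyl member. Take a plain benzene ring: H5-C5 and H5-C3 are about equally far along at the transition state of the phenyl member, with lengths of 1.44 Å for H5-C3 and 1.29 Å for H5-C5 at the transition state of the phenyl member. Take a group with three fluorines: H5-C5 and H5-C3 are about equally far along at the transition state of the trifluoromethyl member, with lengths of 1.41 Å for H5-C3 and 1.31 Å for H5-C5 at the transition state of the trifluoromethyl member. Take a single chlorine: at the transition state of the chloro member, H5-C5 and H5-C3 are about equally far along, with lengths of 1.43 Å for H5-C3 and 1.31 Å for H5-C5 at the transition state of the chloro member.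

Does the group on C4 alter the charge on that atom in the reactant? The plain ring and the two rings with a group opposite the bond to C4 have a charge of 0.00 e on C4 at the reactant end of the path for the phenyl member, a charge of 0.00 e on C4 at the reactant end of the path for the 4-methylphenyl member and a charge of 0.00 e on C4 at the reactant end of the path for the 4-methoxyphenyl member. The three rings with groups next but one to the ring carbon on C4 have a charge of -0.01 e on C4 at the reactant end of the path for the 3-cyanophenyl member, a charge of -0.01 e on C4 at the reactant end of the path for the 3-(trifluoromethyl)phenyl member and a charge of -0.01 e on C4 at the reactant end of the path for the 3,5-difluorophenyl member. The three carbons that bear hydrogen come with a charge of 0.01 e on C4 at the reactant end of the path for the cyclopentyl member, a charge of 0.02 e on C4 at the reactant end of the path for the benzyl member and a charge of -0.03 e on C4 at the reactant end of the path for the dimethoxymethyl member. The remaining three come with a charge of 0.00 e on C4 at the reactant end of the path for the chloro member, a charge of -0.06 e on C4 at the reactant end of the path for the cyano member and a charge of -0.07 e on C4 at the reactant end of the path for the trifluoromethyl member. Across the series the barrier in electronic energy above the minimum at the reactant end of the path at ωB97M-V/def2-TZVP//B3LYP-D3(BJ)/def2-SVP in the gas phase shows no usable straight-line relation with the charge on C4 at the reactant end of the path.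

Now the reaction energies. With three fluorines on the carbon at C4, the calculation arrives at a reaction energy of -22.1 kcal/mol in electronic energy between the minima at the two ends of the path at ωB97M-V/def2-TZVP//B3LYP-D3(BJ)/def2-SVP in the gas phase for the trifluoromethyl member. The two oxygens of the dimethoxymethyl carbon come with a reaction energy of -22.7 kcal/mol in electronic energy between the minima at the two ends of the path at ωB97M-V/def2-TZVP//B3LYP-D3(BJ)/def2-SVP in the gas phase for the dimethoxymethyl member. A chlorine on C4 gives a reaction energy of -23.3 kcal/mol in electronic energy between the minima at the two ends of the path at ωB97M-V/def2-TZVP//B3LYP-D3(BJ)/def2-SVP in the gas phase for the chloro member. For the plain benzene ring the computed path has a reaction energy of -24.5 kcal/mol in electronic energy between the minima at the two ends of the path at ωB97M-V/def2-TZVP//B3LYP-D3(BJ)/def2-SVP in the gas phase for the phenyl member. The saturated ring brings a reaction energy of -24.9 kcal/mol in electronic energy between the minima at the two ends of the path at ωB97M-V/def2-TZVP//B3LYP-D3(BJ)/def2-SVP in the gas phase for the cyclopentyl member. The carbon triply bonded to nitrogen brings a reaction energy of -24.9 kcal/mol in electronic energy between the minima at the two ends of the path at ωB97M-V/def2-TZVP//B3LYP-D3(BJ)/def2-SVP in the gas phase for the cyano member. Does the reaction energy go along with the barrier in this group?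

Among the twelve members, in eighteen of the nineteen pairs that differ in both, the lower barrier in electronic energy above the minimum at the reactant end of the path at ωB97M-V/def2-TZVP//B3LYP-D3(BJ)/def2-SVP in the gas phase goes with the lower reaction energy between the minima at the two ends of the path, in the other one with the higher; in fifteen further pairs the barrier differs though the reaction energy does not.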